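`O=[C:8]=[CH:1]F.CC(C)OC[CH:4]=[O:7]`

On C1 of the ketene sit one hydrogen and one halogen: fluorine in the fluoro member, `O=[C:8]=[CH:1]F`, and bromine in the bromo member, `O=[C:8]=[CH:1]Br`. Next to C1 stands C8, the central ketene carbon, which carries the ketene oxygen. The partner in both reactions is the aldehyde `CC(C)OC[CH:4]=[O:7]`, whose carbon C4 bears one hydrogen and a methylene group with an isopropyl ether oxygen on it. Two bonds form, C1-C4 and C8-O7. In the same step C1-C8 drops to a single bond, and C4-O7 drops to a single bond. The product is a four-membered lactone. The one change therefore stands on an atom that gains a bond.

What should a halogen do in that position? The forecaster pictured C1 as the carbanion-like end of a developing enolate. The forecaster reasoned that bromine would spread negative charge on C1 well. It judged that the lone pairs of fluorine would repel the density gathering there. It thought fluorine would also make C8 less electrophilic toward O7. The forecaster expected the bromo member to have the lower barrier, and it guessed a figure for the gap between the two.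

Energies are given in electronic energy at ωB97M-V/def2-TZVP//B3LYP-D3(BJ)/def2-SVP in the gas phase, unless something else is named, and a barrier is counted from the separated molecules. The blind forecast that the bromo member would have the lower barrier does not hold: the barrier in electronic energy above the separated molecules at ωB97M-V/def2-TZVP//B3LYP-D3(BJ)/def2-SVP in the gas phase for the fluoro member, 10.9 kcal/mol, is lower than that for the bromo member, 16.7 kcal/mol. Concerning the size of the gap, the blind forecast of 2.0 kcal/mol for the gap by which the bromo member would lie below the other, both barriers taken in electronic energy above the separated molecules at ωB97M-V/def2-TZVP//B3LYP-D3(BJ)/def2-SVP in the gas phase, came out 7.8 kcal/mol too large. The barrier in electronic energy above the separated molecules at ωB97M-V/def2-TZVP//B3LYP-D3(BJ)/def2-SVP in the gas phase of the bromo member lies 5.8 kcal/mol above that of the fluoro member. In the second set of energies, the barrier in electronic energy above the separated molecules at B3LYP-D3(BJ)/def2-SVP in the gas phase for the bromo member, 12.7 kcal/mol, is higher than that for the fluoro member, 6.8 kcal/mol.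

What do the two transition states look like? The transition state is early in both members. The halogen stands on C1. The next bond to ask about is C1-C4. C1-C4 at the transition state of the bromo member, 2.33 Å, is shorter than that bond at the transition state of the fluoro member, 2.47 Å.

The other new bond is C8-O7. By bond order is meant the Wiberg bond order in the IAO basis, at B3LYP-D3(BJ)/def2-SVP. The two members are about the same in the C8-O7 distance and the mean share of their change in bond order that the two forming bonds have made, all at the transition state.

How evenly do the two forming bonds change? The synchronicity at the transition state of the bromo member, 0.80, is larger than that at the transition state of the fluoro member, 0.74.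

Where does each step end? The reaction energy in electronic energy between the separate, relaxed molecules of the two sides at ωB97M-V/def2-TZVP//B3LYP-D3(BJ)/def2-SVP in the gas phase for the bromo member, -39.9 kcal/mol, is higher than that for the fluoro member, -47.5 kcal/mol.

Does the C1-C4 distance at the transition state go along with the barrier here?

In this pair the lower barrier in electronic energy above the separated molecules at ωB97M-V/def2-TZVP//B3LYP-D3(BJ)/def2-SVP in the gas phase goes with the longer C1-C4 distance at the transition state.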